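`Br[C:8]#[CH:1].Cl[B:9](Cl)[Cl:3]>>Cl[B:9](Cl)/[CH:1]=[C:8](/Br)[Cl:3]`

`FC(F)(F)[C:8]#[CH:1].Cl[B:9](Cl)[Cl:3]>>FC(F)(F)/[C:8](=[CH:1]/[B:9](Cl)Cl)[Cl:3]`

One class holds both reactions shown: taken from left to right as drawn, either one is a haloboration of an alkyne, boron and the halogen adding to one side over four centres.

Both reactions share one partner on the left-hand side, boron trichloride, with B9 at its centre and Cl3 as one of its three chlorines, and both pair it with a terminal alkyne, C1 being the carbon that bears hydrogen and C8 the carbon that bears the substituent. On the right-hand side of each stands one molecule, an alkene whose C1 carries B9 with two chlorines and whose C8 carries Cl3. In both the bromo member and the trifluoromethyl member, the right-hand side has two bonds that the left-hand side lacks, C1-B9 and C8-Cl3, and B9-Cl3 is gone. C1-C8 is drawn as a triple bond on the left-hand side and as a double bond on the right-hand side. The one group that is changed is the substituent on C8: a bromine atom in the bromo member, a trifluoromethyl group in the trifluoromethyl member. On both sides of each reaction that group is bonded directly to C8, an atom whose bonds change, and C1 is one atom removed from the group. In the trifluoromethyl member the carbon of the group is the atom bonded to C8, and its three fluorines lie one bond beyond that carbon.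

Reaction energies are ranked with their signs, the more negative being the lower, and not ranked at 1.0 kcal/mol or less apart; either member's reaction energy is a difference between the separate, relaxed molecules of the two sides: right-hand side less left-hand side; only the medium changes; the reaction energies stay electronic and at B3LYP-D3(BJ)/def2-SVP; the structures of reactants and products were optimised once, in the gas phase, and both media use them.

In the gas phase the bromo member shows a reaction energy of -26.5 kcal/mol, the trifluoromethyl member one of -25.0 kcal/mol: a difference of 1.5 kcal/mol, and the bromo member lies lower.

The reaction energies in a conductor-like polarizable continuum model of acetonitrile are -25.2 kcal/mol (the bromo member) and -23.7 kcal/mol (the trifluoromethyl member); the bromo member's reaction energy is the lower of the two, by 1.5 kcal/mol.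

Subtracting the bromo member's reaction energy from the trifluoromethyl member's gives the energy of a formal exchange: the trifluoromethyl member's reaction forwards, the bromo member's backwards.

The shifts from the gas phase to the conductor-like model of acetonitrile are +1.3 kcal/mol (the bromo member) and +1.3 kcal/mol (the trifluoromethyl member): the difference stays at +1.5 kcal/mol, the same to the tenth.

For this class the count runs over 33 pairs, which draw on 38 reactions: signs aside, the median is 1.1 kcal/mol for a reaction energy's shift and 0.4 kcal/mol for a difference's change, and 0.6 kcal/mol bounds the change in eight pairs out of ten; a lower member is named in the gas phase in 23 pairs; in the conductor-like model of acetonitrile that member stays lower in 22, gives way in none, and the call is too close in 1; that count includes this pair.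

If the pair is a new one of this class, take the difference in the conductor-like model of acetonitrile to be its value in the gas phase: within 0.6 kcal/mol of that value eight times out of ten; of the 23 ranked pairs the ranking survives in 22; for a single reaction energy the median shift is 1.1 kcal/mol, two times the difference's 0.4 kcal/mol or more; whether the continuum model is right in itself, these counts do not say.

The rule holds exactly here: the difference is the same to the tenth at both settings; the bromo member stays the lower member, in the gas phase and in the conductor-like model of acetonitrile.

How often such an estimate holds was counted on some computed cases of the class; for further cases it may hold less often.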